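The question asks which bonds change in `C/[CH:6]=[CH:5]/[CH2:4][O:3]/[CH:7]=[CH:9]/CC#N>>C[C@H:6]([CH:5]=[CH2:4])[C@@H:9](CC#N)[CH:7]=[O:3]` and how high the barrier of this step stands. C9-C6 forms and O3-C4 breaks: one bond is made, one is broken, and the other four changes are changes of bond order. Read from left to right, the reactant has a methyl group on C6, C6 is double-bonded to C5, C5 is joined to the methylene carbon C4, C4 to the ether oxygen O3, O3 to C7, and C7 is double-bonded to C9, which carries the cyanomethyl group. The molecule is therefore an allyl vinyl ether, and the step is a Claisen rearrangement. The chain from C6 to C9 holds six atoms, and its two end atoms are the pair that become bonded. O3-C4 is the middle bond of that chain, and it is the bond that breaks. C7-O3 rises to a double bond and C9-C7 drops to a single bond, so the vinyl ether part turns into an aldehyde group, with C7 as its carbon and O3 as its oxygen. C4-C5 rises to a double bond and C5-C6 drops to a single bond, so the allyl part turns into a vinyl group on C6, with C4 as its terminal methylene. The product `[CH2:4]=[CH:5][C@@H:6](C)[C@H:9]([CH:7]=[O:3])CC#N` is an open-chain aldehyde: C9 bears the aldehyde group, the cyanomethyl group and C6, while C6 bears the methyl group and the vinyl group. Both C6 and C9 are stereocentres in the product as drawn. No bond of the cyano group or of the methyl group changes. At the saddle point the reacting atoms form a ring of six atoms in a boat shape. How high does that saddle point stand?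

Each number in a solvent rests on single points at the gas-phase geometries, in electronic energy at B3LYP-D3(BJ)/def2-SVP, and is set against the gas phase; the barrier is counted from the minimum at the reactant end of the path; up to 0.5 kcal/mol counts as about the same. For this rearrangement the calculation finds a barrier of 30.1 kcal/mol in the gas phase. Acetonitrile lowers the barrier by 1.2 kcal/mol in the conductor-like model and lowers it by 0.6 kcal/mol in SMD. Toluene lowers the barrier by 0.7 kcal/mol in the conductor-like model and lowers it by 0.2 kcal/mol in SMD: the second counts as about the same as in the gas phase. Acetonitrile and toluene leave the barrier about where the other does, 0.5 kcal/mol apart, both in the conductor-like model. Charges are IAO charges. The labelled atoms are the six chain atoms C6, C5, C4, O3, C7 and C9, and the bonds that change at them are C9-C6, which forms, O3-C4, which breaks, C7-O3 and C4-C5, which rise to double bonds, and C9-C7 and C5-C6, which drop to single bonds. At the transition state the labelled atoms bear 0.19 e more charge, signs aside, than at the reactant end of the path. Of every 100 steps computed alike whose labelled atoms bear over 0.10 e more charge, signs aside, at the transition state, acetonitrile in the conductor-like model lowers the barrier in 64, leaves it about the same in 20 and raises it in 16: this step is one of the 64 with the lower barrier; in SMD acetonitrile lowers this step's barrier.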